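Read off `C1N[C:8]12C[O:3][CH2:7]2>>C1N[C@H:8]1C[O+:3]=[CH-:7]`, the groups: C8 carries the ring nitrogen, a ring methylene, another methylene bonded to O3, and C7, with no hydrogen of its own; C7 carries O3, C8, H7 and one further hydrogen. A class means here the same pattern of bonds that form, break or change their order, between the same elements; its members are steps of two public data sets, computed anew. The reactant is a spiro compound: a three-membered aziridine ring and a four-membered oxetane ring share one carbon. That shared carbon is C8. The oxetane ring runs from C8 through a methylene to O3, on to C7 and back to C8. The aziridine ring is C8, a methylene and the nitrogen, which bears one hydrogen. Neither ring has any other substituent, and the reactant has no formal charges.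

Now the changes. H7 passes from C7 to C8: C7-H7 breaks and C8-H7 forms. C8-C7 breaks in the same step, and that opens the oxetane ring. C7-O3 rises to a double bond. That makes two bonds broken, one formed and one raised in order, with the aziridine ring untouched in the drawing. At the saddle point, three of the four named atoms form a ring, C8, C7 and H7, and C7-O3 lies outside it.

New in the product, `[CH-:7]=[O+:3]C[C@H:8]1CN1`: the former H7 on C8, which is now a stereocentre drawn with one configuration, and an open chain in place of the oxetane ring. O3 bears a formal positive charge and a double bond to C7, and C7 bears a formal negative charge and its one remaining hydrogen.

Counted from the minimum at the reactant end of the path: electronic energies, gas phase, geometries from B3LYP-D3(BJ)/def2-SVP throughout. This step's barrier reads 85.1 kcal/mol at B3LYP/def2-SVP and 84.9 kcal/mol at B3LYP-D3(BJ)/def2-SVP, a move by -0.2 kcal/mol. Over 223 steps of the class, computed alike, that change has a median of -0.3 kcal/mol; its middle eight tenths run from -0.6 kcal/mol to +0.2 kcal/mol: this step lies inside that span. The class's median move, -0.3 kcal/mol, is small: what counts on a next step of this class computed alike is the allowance: the barrier at B3LYP/def2-SVP with the median added came within 0.5 kcal/mol of the barrier at B3LYP-D3(BJ)/def2-SVP in eight of ten or more of these steps. On this step itself 85.1 kcal/mol with the median added gives 84.8 kcal/mol, 0.1 kcal/mol from the 84.9 kcal/mol at B3LYP-D3(BJ)/def2-SVP: within that allowance; without the median added the miss is 0.2 kcal/mol; this step is one of the 223 steps counted.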